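`C/[CH:7]=[O+:9]/[C:5](N)=C(\[O-])O.C[CH3:3]`

How much does the barrier of this step change when I take another level of theory?

Start with the bonds. C7-C3 has to form, C5-H3 has to form, C3-H3 has to break, C7-O9 and the double bond from C5 to its neighbouring carbon each drop to a single bond, and that carbon's bond to the negatively charged oxygen rises to a double bond. The whole step is `C/[CH:7]=[O+:9]/[C:5](N)=C(\[O-])O.C[CH3:3]>>C[CH:7]([O:9][CH:5](N)C(=O)O)[CH2:3]C`.

Now look at the two molecules. In `C/[CH:7]=[O+:9]/[C:5](N)=C(\[O-])O`, C7 carries a methyl group and a double bond to the positively charged O9. O9 is bound to C5, which bears an amino group and a double bond to a carbon with a hydroxyl group and a negatively charged oxygen. The other molecule, `C[CH3:3]`, is ethane, and C3 carries H3. In the product, `C[CH2:3][CH:7](C)[O:9][CH:5](N)C(=O)O`, C7 is bonded to its methyl group, to O9 and to C3, while C5 holds O9, the amino group, the former H3 and a carboxylic acid group. The product as drawn carries no formal charge. So H3 leaves C3 for C5, and C3 bonds to C7 in the same step.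

The saddle point of this step and the minima on both sides were optimised at B3LYP-D3(BJ)/def2-SVP. Every other level here is a single-point energy on those geometries. That leaves two open questions. What does each of the other levels do to the barrier? And how high does the barrier stand at each of them?

What follows is electronic energy at B3LYP-D3(BJ)/def2-SVP in the gas phase wherever nothing else is named, with each barrier counted from the separated molecules.

Begin with the dispersion term: at B3LYP-D3(BJ)/def2-SVP, in electronic energy, the D3(BJ) dispersion term lowers the barrier, counted from the separated molecules, by 6.7 kcal/mol. Two levels remain, and each is reached from the level of the geometries. Going from B3LYP-D3(BJ)/def2-SVP to M06-2X/def2-TZVP//B3LYP-D3(BJ)/def2-SVP, in electronic energy in the gas phase, raises the barrier, counted from the separated molecules, by 1.6 kcal/mol. For the last level, going from B3LYP-D3(BJ)/def2-SVP to ωB97M-V/def2-TZVP//B3LYP-D3(BJ)/def2-SVP, in electronic energy in the gas phase, moves the barrier, counted from the separated molecules, by 0.3 kcal/mol, which counts as about the same.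

Now for the heights themselves, in that same order of levels. On the geometries optimised at B3LYP-D3(BJ)/def2-SVP, the saddle point's and those of the minima on both sides, the barrier in electronic energy above the separated molecules in the gas phase comes to 24.9 kcal/mol at B3LYP-D3(BJ)/def2-SVP, 31.6 kcal/mol at B3LYP/def2-SVP, 26.4 kcal/mol at M06-2X/def2-TZVP and 24.6 kcal/mol at ωB97M-V/def2-TZVP.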